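`C/[C:7]([OH:10])=[C:4](\O)[CH:3](C)[NH2:5]`

Two bonds have to break and one has to form: C3-H3 breaks, O10-H10 breaks, and H10-H3 forms, so that a molecule of dihydrogen, `[H][H]`, leaves the carbon skeleton. The reactant `C/[C:7]([OH:10])=[C:4](\O)[CH:3](C)[NH2:5]` carries the hydroxyl group O10-H10 on C7, a double bond between C7 and C4, and next to C4 the saturated carbon C3, which bears H3, a methyl group and the amino nitrogen N5. In the product `C[C:7](=[O:10])/[C:4](O)=[C:3](/C)[NH2:5]` the pattern of double bonds has moved along the chain. C7-O10 rises to a double bond, giving a ketone. C4-C7 drops to a single bond. C3-C4 rises to a double bond, which leaves the amino group on an alkene carbon. The whole change reads `C/[C:7]([OH:10])=[C:4](\O)[CH:3](C)[NH2:5]>>C[C:7](=[O:10])/[C:4](O)=[C:3](/C)[NH2:5].[H][H]`. At the saddle point the reacting atoms C3, H3, H10, O10, C7 and C4 form a ring of six atoms, within which the two hydrogen atoms meet.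

The saddle point and the minima on both sides of it were optimised at B3LYP-D3(BJ)/def2-SVP in the gas phase, and every other level enters as a single point on those structures. How high is the barrier to this loss of dihydrogen, and how much does the number move when the level is changed? What does the dispersion term contribute? As a convention, unless something else is named, an energy here is an electronic energy at B3LYP-D3(BJ)/def2-SVP in the gas phase, and a barrier is counted from the minimum at the reactant end of the path.

The shifts come before the barriers. For the dispersion term the calculation gives a plain statement: at B3LYP-D3(BJ)/def2-SVP, in electronic energy, the D3(BJ) dispersion term lowers the barrier, counted from the minimum at the reactant end of the path, by 2.2 kcal/mol. The other level differs in its name throughout, and here the calculation shows that going from B3LYP-D3(BJ)/def2-SVP to M06-2X/def2-TZVP//B3LYP-D3(BJ)/def2-SVP, in electronic energy in the gas phase, raises the barrier, counted from the minimum at the reactant end of the path, by 10.0 kcal/mol.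

Next come the barriers themselves, level after level. According to the calculation, keeping the structures of the saddle point and of the minima on both sides as B3LYP-D3(BJ)/def2-SVP gave them, the barrier in electronic energy above the minimum at the reactant end of the path in the gas phase is 38.9 kcal/mol at B3LYP-D3(BJ)/def2-SVP, 41.1 kcal/mol at B3LYP/def2-SVP and 48.9 kcal/mol at M06-2X/def2-TZVP.

What remains is the energy balance between the two ends of the path. The geometry's own level gives a -1.7 kcal/mol reaction energy in electronic energy between the minima at the two ends of the path at B3LYP-D3(BJ)/def2-SVP in the gas phase. With the dispersion term left out, the calculation gives a -1.8 kcal/mol reaction energy in electronic energy between the minima at the two ends of the path at B3LYP/def2-SVP//B3LYP-D3(BJ)/def2-SVP in the gas phase. The third level gives a 5.1 kcal/mol reaction energy in electronic energy between the minima at the two ends of the path at M06-2X/def2-TZVP//B3LYP-D3(BJ)/def2-SVP in the gas phase.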